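`CC[N+:8](=[CH2:9])[O-:7].C[C:4]#[C:5]Br>>CC[N:8]1[CH2:9][C:5](Br)=[C:4](C)[O:7]1`

`c1ccc([N+:8](=[CH2:9])[O-:7])cc1.C[C:4]#[C:5]Br>>C[C:4]1=[C:5](Br)[CH2:9][N:8](c2ccccc2)[O:7]1`

Read from left to right, both reactions drawn here are of one class: each is a 1,3-dipolar cycloaddition of a nitrone to an alkyne.

Both members start from the same alkyne, with a methyl group on C4 and a bromine on C5, and both nitrones have the same reacting core: a methylene carbon, C9, double-bonded to N8, with O7 also on N8. As drawn, N8 carries the plus charge and O7 the minus charge. In the ethyl member and the phenyl member alike, two new bonds form: C9-C5 joins the methylene carbon to the bromine-bearing alkyne carbon, and O7-C4 joins the oxygen to the methyl-bearing alkyne carbon. C9-N8 drops to a single bond, and the C5-C4 triple bond becomes a double bond. No bond breaks in the drawing. The one change between the members is the group on N8: an ethyl group in the ethyl member, a phenyl group in the phenyl member. N8 takes no new bond itself, but it is bonded directly to C9 and O7, and each of those takes one. The products are neutral five-membered rings of O7, N8, C9, C5 and C4, with bromine on C5, methyl on C4 and the ethyl or phenyl group on N8.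

Both media use one set of geometries, optimised in the gas phase; which barrier is the lower is said only for gaps over 1.0 kcal/mol; for either member a barrier is the height above the separated molecules; all barriers here are electronic energies from one level, B3LYP-D3(BJ)/def2-SVP.

The ethyl member's barrier stands at 7.2 kcal/mol and the phenyl member's at 4.5 kcal/mol in the gas phase; the gap is 2.7 kcal/mol, and the lower barrier is the phenyl member's.

The barriers in a conductor-like polarizable continuum model of toluene are 9.0 kcal/mol for the ethyl member and 6.0 kcal/mol for the phenyl member; the phenyl member's is the lower by 3.0 kcal/mol.

With the change of medium the ethyl member's barrier moves by +1.8 kcal/mol and the phenyl member's by +1.5 kcal/mol; the gap, the phenyl member's barrier less the ethyl member's, goes from -2.7 kcal/mol to -3.0 kcal/mol: a move of 0.3 kcal/mol.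

Over 334 counted pairs, made of 339 reactions of this class, a single barrier moves by a median of 2.2 kcal/mol, the gap of a pair by a median of 0.2 kcal/mol, signs left aside; eight of ten gaps stay within 0.5 kcal/mol; counted over the 224 pairs whose gap is called in the gas phase: the same order in the conductor-like model of toluene in 210, the other order in none, too close to call in 14; this pair is among those counted.

If a further pair of this class is in question, the gap in the gas phase carries over to the conductor-like model of toluene as it is, within 0.5 kcal/mol in eight cases of ten; against a gap's 0.2 kcal/mol, a barrier's own median move is 2.2 kcal/mol: twice as much or more; what is counted is what the change of medium does to a pair's gap, not the error of the continuum model.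

For this pair the gap's move is 0.3 kcal/mol: within the 0.5 kcal/mol that covers eight cases of ten; and the order stands: the lower barrier is the phenyl member's in the gas phase and in the conductor-like model of toluene.

How often such an estimate holds was counted on some computed cases of the class; for further cases it may hold less often.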